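Let us stand at the reactant end of the path and write down what we have in front of us: `C[S@@H+:6][Si-:1](C1CC1)C1CC1>>C[S:6][SiH:1](C1CC1)C1CC1`. We read the left side slowly. S6 carries a methyl group, the hydrogen H6 and the silicon atom Si1, and it bears the formal plus charge. Si1 carries S6 and two cyclopropyl groups, each a three-membered ring, and it bears the formal minus charge. Now we count neighbours. On the left S6 has three and Si1 has three. On the right S6 has two, the methyl carbon and Si1. Si1 has four there, S6, the former H6 and the two cyclopropyl groups, and neither atom bears a formal charge. Both cyclopropyl groups and the methyl group appear unchanged on the two sides of the arrow, and Si1-S6 is drawn as a single line on both sides.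

As drawn, from left to right, this step is a shift of a hydrogen from sulfur to silicon in the Lewis adduct of a silylene with a single thiol molecule, the second half of the insertion into the S-H bond, computed in the gas phase.

The drawing gives us two bonds to follow at the board: Si1-H6 forms and S6-H6 breaks. The atoms S6 and Si1 are neighbours on both sides of the arrow, so H6 travels between two atoms that are bonded to each other. We agree on our terms at this point: charges are IAO charges and bond orders are Wiberg bond orders in the IAO basis. The setting, unless another is named: electronic energy, B3LYP-D3(BJ)/def2-SVP, the gas phase, with a barrier measured from the minimum at the reactant end of the path.

Now we walk along the path, with our eyes on H6 and on its two partners, S6 and Si1. For these atoms, the point at 27% of the stretch of the path in which the bonds change has an electronic energy at B3LYP-D3(BJ)/def2-SVP in the gas phase of 8.9 kcal/mol above the minimum at the reactant end of the path, with 2.04 Å for Si1-H6 (bond order 0.16), 1.40 Å for S6-H6 (0.80).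

Where does the transition state lie? At the transition state the two forming and breaking bonds stand, on average, at 56% of their change in bond order; under 40% counts as early and over 60% as late, so it is central; the per cent of the stretch measures something else, the place on the way.

And how high is the climb to it? The climb comes out as a barrier of 12.1 kcal/mol above the minimum at the reactant end of the path, in electronic energy at B3LYP-D3(BJ)/def2-SVP in the gas phase. Beside it stands a barrier of 15.0 kcal/mol above the minimum at the reactant end of the path, in electronic energy at ωB97M-V/def2-TZVP//B3LYP-D3(BJ)/def2-SVP in the gas phase. Along the path the bonds change in one stage.

Next we return to H6 with S6 and Si1 and look at the same two bonds once more: the point at 73% of the stretch of the path in which the bonds change has an electronic energy at B3LYP-D3(BJ)/def2-SVP in the gas phase of 11.3 kcal/mol above the minimum at the reactant end of the path, with 1.60 Å for Si1-H6 (bond order 0.64), 1.74 Å for S6-H6 (0.31). The point at 73% of that stretch is not the path's end: its energy stands 59.8 kcal/mol above the minimum at the product end of the path. The calculation gives a reaction energy of -48.5 kcal/mol between the minima at the two ends of the path, in electronic energy at B3LYP-D3(BJ)/def2-SVP in the gas phase.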